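What the forecaster had in hand was the drawing of the step, the list of bonds that change, and no number of the calculation. The reactant is `O[c:7]1[n:5][n:9][o:3][n:4]1`, a five-membered ring that runs C7, N5, N9, O3, N4 and back to C7, with a hydroxy group on C7. The products are `[N:4]#[C:7]O` and `[N-:5]=[N+:9]=[O:3]`. Two ring bonds break, C7-N5 and N4-O3. C7 stays joined to N4, and N5, N9 and O3 leave as one chain. Every barrier, length and bond order of the step lay out of the forecaster's sight.

Which of the two breaking bonds should give way further? The forecaster reasoned that N4-O3 was the weakest link in the ring, a single bond between two electronegative atoms with lone-pair repulsion. It expected C7-N5 to be stronger, with partial double-bond character from the ring and donation from the hydroxy group on C7. It expected N4-O3 to be stretched further than C7-N5 at the transition state, and it guessed a length for each of the two.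

How high should the barrier be? The forecaster thought that the weak nitrogen-oxygen bond should keep the barrier down. It expected the hydroxy group to lower the barrier somewhat as well, by stabilizing the developing nitrile.

Where should the transition state lie along the path? The forecaster expected very stable products and a strongly exothermic reaction. The forecaster judged that two bonds breaking at once would make the transition state central.

Now the calculation, and the energies of the step. The level is ωB97M-V/def2-TZVP//B3LYP-D3(BJ)/def2-SVP in the gas phase and the energies are given in electronic energy, unless something else is named; a barrier is counted from the minimum at the reactant end of the path. The overall balance of the step is a reaction energy of -3.0 kcal/mol in electronic energy between the minima at the two ends of the path at ωB97M-V/def2-TZVP//B3LYP-D3(BJ)/def2-SVP in the gas phase. At this level, the minimum at the product end lies higher in energy than the forecast of a strongly exothermic reaction would put it. For the climb, the calculation gives a 47.1 kcal/mol barrier in electronic energy above the minimum at the reactant end of the path at ωB97M-V/def2-TZVP//B3LYP-D3(BJ)/def2-SVP in the gas phase. The blind forecast of 28.0 kcal/mol for the barrier in electronic energy above the minimum at the reactant end of the path at ωB97M-V/def2-TZVP//B3LYP-D3(BJ)/def2-SVP in the gas phase lies 19.1 kcal/mol under the calculated value.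

What do the two breaking bonds look like at the saddle point? The carbon-nitrogen bond appears in the optimised structures with C7-N5 at 1.38 Å at the reactant end of the path and C7-N5 at 1.74 Å at the transition state. The forecast of 1.70 Å for C7-N5 is 0.04 Å shorter than the calculated value and counts as a hit.

The nitrogen-oxygen bond is the other one to measure. Here the computed geometries have N4-O3 at 1.36 Å at the reactant end of the path and N4-O3 at 2.20 Å at the transition state. The forecast of 1.95 Å for N4-O3 is 0.25 Å shorter than the calculated value.

The charges and bond orders come next. Charges are IAO charges and bond orders are Wiberg bond orders in the IAO basis, at B3LYP-D3(BJ)/def2-SVP. The atoms of the breaking ring bonds are the ones to look at. The calculation has -0.17 e on N4 at the reactant end of the path and -0.30 e on N4 at the transition state. O3, the partner of N4 in the breaking bond, carries -0.07 e on O3 at the reactant end of the path and -0.18 e on O3 at the transition state. N5 has -0.16 e on N5 at the reactant end of the path and -0.15 e on N5 at the transition state.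

How far have the bonds come at the saddle point? The two breaking bonds stand there with C7-N5 with a bond order of 0.55 and N4-O3 with a bond order of 0.32. The three remaining ring bonds show C7-N4 with a bond order of 2.25, O3-N9 with a bond order of 1.52 and N9-N5 with a bond order of 1.99. Counted as progress, C7-N5 stands at 53% of its change in bond order, and N4-O3 stands at 71% of its change in bond order. Along the path the bonds change in one stage. For the pair, the two breaking bonds have made 62% of their change in bond order on average at the transition state. The blind forecast that the transition state would be central does not hold: the saddle point is late.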